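Notes to self on the splitting of `O=C1OC[C@@H]1C(F)(F)F`. What the forecaster could see: the drawn structures, the list of bonds that change, and the level and medium that were asked for. What stayed hidden from it: every number of the calculation.

The structures as drawn, with labels: `O=[C:3]1[O:7][CH2:4][C@@H:6]1C(F)(F)F>>O=[C:3]=[CH:6]C(F)(F)F.[O:7]=[CH2:4]`. The reactant is a four-membered ring made of C3, O7, C4 and C6. C3 carries the carbonyl oxygen outside the ring, and C6 carries the trifluoromethyl group. C6-C4 breaks and O7-C3 breaks, and the ring falls into two fragments, `O=[C:3]=[CH:6]C(F)(F)F` and `[CH2:4]=[O:7]`. C6-C3 rises to a double bond, and C4-O7 rises to a double bond too.

Now the forecast. The forecaster reasoned that the two fragments should be much less stable than the ring they come from. It reasoned that the transition state should therefore look like the products, with both breaking bonds stretched a long way from their starting values. The forecaster expected O7-C3 to be the more stretched of the two, since it thought that an acylium-like centre at C3 would be supported by the growing cumulene. It pictured the alkoxide-like character at O7 as relieved by the shortening of C4-O7. C6-C4 was expected to be the less stretched one, though also substantially opened. From a late geometry and costly products the forecaster concluded that the barrier would be high.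

On to the calculation, geometry to begin with. The ring starts with C6-C4 measuring 1.54 Å at the reactant end of the path and O7-C3 measuring 1.36 Å. At the saddle point the optimised structure has C6-C4 measuring 2.33 Å at the transition state. For this carbon-carbon distance, the forecast of 2.00 Å for C6-C4 is 0.33 Å shorter than the calculated value. The acyl-oxygen bond comes next, with O7-C3 measuring 1.71 Å. The forecast of 2.15 Å for O7-C3 is 0.44 Å longer than the calculated value. The saddle point has a single imaginary frequency of 443i cm-1, and the path runs in one stage.

Next question: how far has each bond come in terms of bond order? A convention to keep in mind here: charges are IAO charges and bond orders are Wiberg bond orders in the IAO basis, at B3LYP-D3(BJ)/def2-SVP. For the two breaking bonds, C6-C4 has covered 66% of the way to its product bond order at the transition state, and O7-C3 has covered 54% of the way to its product bond order. The averaged figure is worth noting as well: on average the two breaking bonds stand at 60% of their change in bond order. The two bonds that build up show a bond order of 1.32 for C6-C3 and a bond order of 1.47 for C4-O7. Where the saddle point sits on the path: the blind forecast that the transition state would be late does not hold: the transition state is central.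

Finally the energies. The convention for these: the level is ωB97M-V/def2-TZVP//B3LYP-D3(BJ)/def2-SVP in the gas phase and the energies are given in electronic energy with zero-point energy, unless something else is named; a barrier is counted from the minimum at the reactant end of the path. The two ends of the path are separated by a 26.4 kcal/mol reaction energy in electronic energy with zero-point energy between the minima at the two ends of the path at ωB97M-V/def2-TZVP//B3LYP-D3(BJ)/def2-SVP in the gas phase. A check on the medium: going from the gas phase to the SMD (solvation model based on density) continuum model of acetonitrile at B3LYP-D3(BJ)/def2-SVP, in electronic energy, moves the barrier, counted from the reactant at its lowest located minimum, by 0.7 kcal/mol, which counts as about the same. The height of the saddle point comes out as a barrier of 57.1 kcal/mol in electronic energy with zero-point energy above the minimum at the reactant end of the path at ωB97M-V/def2-TZVP//B3LYP-D3(BJ)/def2-SVP in the gas phase. Against that number, the blind forecast of 54.0 kcal/mol for the barrier in electronic energy with zero-point energy above the minimum at the reactant end of the path at ωB97M-V/def2-TZVP//B3LYP-D3(BJ)/def2-SVP in the gas phase lies 3.1 kcal/mol under the calculated value.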